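Look at the drawing with me: `Cl/[CH:1]=[CH:6]/[CH2:8][SiH3:3]>>Cl[C@@H:1]([SiH3:3])[CH:6]=[CH2:8]`. On the left, the silyl group sits on C8, a methylene end, and C8 is joined to C6. The chlorine sits on C1, and C1 and C6 share the double bond. On the right, C1 carries both the chlorine and the silyl group, and the double bond lies between C6 and C8. So Si3-C8 breaks, Si3-C1 forms, C8-C6 rises to a double bond and C6-C1 drops to a single bond. The step drawn here, read from left to right, is a 1,3-silyl shift of an allylsilane.

How high is the barrier of this step? And when you quote it, which number do you mean: which kind of energy, which level, which medium? You need a starting convention. Barriers are counted from the reactant at its lowest located minimum; unless something else is named they are given in electronic energy, in the gas phase, at ωB97M-V/def2-TZVP//B3LYP-D3(BJ)/def2-SVP. On that convention, the calculation finds a barrier in electronic energy above the reactant at its lowest located minimum at ωB97M-V/def2-TZVP//B3LYP-D3(BJ)/def2-SVP in the gas phase that comes to 49.9 kcal/mol.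

Now change the kind of energy, one move at a time. With zero-point energy included, you have a barrier in electronic energy with zero-point energy above the reactant at its lowest located minimum at ωB97M-V/def2-TZVP//B3LYP-D3(BJ)/def2-SVP in the gas phase that comes to 48.8 kcal/mol. What about enthalpy? Here you have a barrier in enthalpy above the reactant at its lowest located minimum at ωB97M-V/def2-TZVP//B3LYP-D3(BJ)/def2-SVP in the gas phase that comes to 48.3 kcal/mol. Free energy comes next, as a barrier in free energy (harmonic, 1 atm) above the reactant at its lowest located minimum at ωB97M-V/def2-TZVP//B3LYP-D3(BJ)/def2-SVP in the gas phase that comes to 49.9 kcal/mol.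

The treatment of low modes after Grimme places each vibration's entropy between that of a harmonic oscillator and that of a free rotor, the softer the vibration the closer to the rotor, while zero-point energy and enthalpy stay harmonic. With that treatment you read a barrier in free energy (low modes after Grimme, 1 atm) above the reactant at its lowest located minimum at ωB97M-V/def2-TZVP//B3LYP-D3(BJ)/def2-SVP in the gas phase that comes to 49.6 kcal/mol. And the standard state? The harmonic treatment offers a barrier in free energy (harmonic, 1 M) above the reactant at its lowest located minimum at ωB97M-V/def2-TZVP//B3LYP-D3(BJ)/def2-SVP in the gas phase that comes to 49.9 kcal/mol, and the treatment of low modes offers a barrier in free energy (low modes after Grimme, 1 M) above the reactant at its lowest located minimum at ωB97M-V/def2-TZVP//B3LYP-D3(BJ)/def2-SVP in the gas phase that comes to 49.6 kcal/mol.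

Next, keep the geometries and swap the level. The barrier in electronic energy above the reactant at its lowest located minimum in the gas phase, always with the saddle point and the minima on both sides as optimised at B3LYP-D3(BJ)/def2-SVP, comes to 52.1 kcal/mol at B3LYP-D3(BJ)/def2-SVP, 50.3 kcal/mol at M06-2X/6-31G(d), 49.5 kcal/mol at PBE0-D3(BJ)/def2-SVP, 51.1 kcal/mol at ωB97X-D/def2-TZVP and 49.9 kcal/mol at ωB97M-V/def2-TZVP. Each can also be set against the level of the geometry itself. Begin with one comparison: in electronic energy in the gas phase, the change from B3LYP-D3(BJ)/def2-SVP to M06-2X/6-31G(d)//B3LYP-D3(BJ)/def2-SVP lowers the barrier, counted from the reactant at its lowest located minimum, by 1.8 kcal/mol. Here is a second: in electronic energy in the gas phase, the change from B3LYP-D3(BJ)/def2-SVP to PBE0-D3(BJ)/def2-SVP//B3LYP-D3(BJ)/def2-SVP lowers the barrier, counted from the reactant at its lowest located minimum, by 2.6 kcal/mol. And the third: in electronic energy in the gas phase, the change from B3LYP-D3(BJ)/def2-SVP to ωB97X-D/def2-TZVP//B3LYP-D3(BJ)/def2-SVP moves the barrier, counted from the reactant at its lowest located minimum, by 1.0 kcal/mol, which counts as about the same.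

What about a solvent around the molecule? Take one solvent with two continuum models: going from the gas phase to a conductor-like polarizable continuum model of toluene at B3LYP-D3(BJ)/def2-SVP, in electronic energy, moves the barrier, counted from the reactant at its lowest located minimum, by 0.3 kcal/mol, which counts as about the same, and going from the gas phase to the SMD (solvation model based on density) continuum model of toluene at B3LYP-D3(BJ)/def2-SVP, in electronic energy, moves the barrier, counted from the reactant at its lowest located minimum, by 0.0 kcal/mol, which counts as about the same. Now take a second solvent: going from the gas phase to a conductor-like polarizable continuum model of acetonitrile at B3LYP-D3(BJ)/def2-SVP, in electronic energy, moves the barrier, counted from the reactant at its lowest located minimum, by 0.5 kcal/mol, which counts as about the same, and going from the gas phase to the SMD (solvation model based on density) continuum model of acetonitrile at B3LYP-D3(BJ)/def2-SVP, in electronic energy, moves the barrier, counted from the reactant at its lowest located minimum, by 0.5 kcal/mol, which counts as about the same.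

Where does the step lead? The step has a 2.5 kcal/mol reaction energy in electronic energy between the minima at the two ends of the path at B3LYP-D3(BJ)/def2-SVP in the gas phase. It also has a 2.5 kcal/mol reaction energy in electronic energy between the minima at the two ends of the path at ωB97M-V/def2-TZVP//B3LYP-D3(BJ)/def2-SVP in the gas phase.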